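`O=S(=O)(c1ccccc1)/[CH:3]=[CH:6]/[CH:9]=[CH2:5].N#C[C:2]#[CH:4]>>N#C[C:2]1=[CH:4][CH2:5][CH:9]=[CH:6][C@H:3]1S(=O)(=O)c1ccccc1`

`CC/[CH:3]=[CH:6]/[CH:9]=[CH2:5].N#C[C:2]#[CH:4]>>CC[C@@H:3]1[CH:6]=[CH:9][CH2:5][CH:4]=[C:2]1C#N`

Each of the two reactions drawn here, read from left to right, is a Diels-Alder reaction with an alkyne as the dienophile.

What stays the same in both reactions: the alkyne and the four-carbon diene chain. The alkyne has two carbons, C2 and C4, with a cyano group on C2 and a hydrogen on C4. The diene chain runs C3, C6, C9, C5, with C5 as its methylene end. In the phenylsulfonyl member and the ethyl member alike, two bonds form: C5-C4 and C3-C2. Each end of the diene chain thus joins one alkyne carbon. No bond is drawn as broken. C6-C3 and C5-C9 each drop to a single bond, C9-C6 rises to a double bond, and C4-C2 goes from a triple bond to a double bond. At the transition state the reacting atoms form a ring of six atoms.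

The one group that differs sits on C3. In the phenylsulfonyl member it is a sulfur carrying two oxygens and a benzene ring, bound to C3 through the sulfur. In the ethyl member it is a two-carbon chain, bound to C3 through its methylene carbon. C3 is itself a reacting atom: it gains the C3-C2 bond, so the group stands directly on a bond-forming carbon.

Each product is a six-membered carbon ring with double bonds at C4-C2 and C9-C6, and with C3 and C5 as its saturated ring carbons. The cyano group stays on C2, right beside the varied group on C3.

Gaps of 1.0 kcal/mol or less are left uncalled; a barrier means, for both members, the height above the separated molecules; the numbers compared are barriers at B3LYP-D3(BJ)/def2-SVP in the gas phase; the geometries come from B3LYP-D3(BJ)/def2-SVP for both kinds of energy, the harmonic frequencies from the same level; for the free energies every molecule counts as an ideal gas at 1 atm and 298.15 K; at the saddle point the two molecules move as one: of two molecules' translation and rotation only one molecule's is left, and the free energy counts that loss where the electronic energy does not.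

In electronic energy, the phenylsulfonyl member has a barrier of 14.9 kcal/mol and the ethyl member one of 10.2 kcal/mol: the two lie 4.7 kcal/mol apart, and the ethyl member has the lower barrier.

The barriers in free energy are 27.3 kcal/mol for the phenylsulfonyl member and 22.4 kcal/mol for the ethyl member; between the two lies a gap of 4.9 kcal/mol, the ethyl member being the lower.

The phenylsulfonyl member's barrier moves by +12.4 kcal/mol from electronic energy to free energy, the ethyl member's by +12.2 kcal/mol; with its sign, as the ethyl member's barrier less the phenylsulfonyl member's, the gap reads -4.7 kcal/mol and then -4.9 kcal/mol: a move of 0.2 kcal/mol.

For the 215 pairs counted in this class, which 239 reactions make up, the median size of a barrier's move is 12.5 kcal/mol, that of a gap's move 0.4 kcal/mol; 0.7 kcal/mol or less is the move of eight gaps in ten; the order that is called in electronic energy, in 138 pairs, stands in free energy in 126, is turned round in none and is too close to call in 12; this pair is among those counted.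

Turning to a further pair of the class, the gap in free energy is estimated as the gap in electronic energy, plus or minus 0.7 kcal/mol in eight cases of ten; the barriers themselves move at least twice as far: 12.5 kcal/mol in the median against 0.4 kcal/mol; these numbers leave aside how near the harmonic treatment comes to the truth.

With 0.2 kcal/mol, the move of this pair's gap lies within the allowance of 0.7 kcal/mol; the ethyl member has the lower barrier in electronic energy and in free energy alike: the order holds.

How often such an estimate holds was counted on some computed cases of the class; for further cases it may hold less often.

On the same geometries the more reliable ωB97M-V/def2-TZVP gives electronic barriers of 24.4 kcal/mol for the phenylsulfonyl member and 18.4 kcal/mol for the ethyl member.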